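Two bonds have to be made in `C1CC[CH:5]=[N+:6]([O-:7])C1.CCS(=O)(=O)[C:9]#[N:4]>>CCS(=O)(=O)[C:9]1=[N:4][C@@H:5]2CCCC[N:6]2[O:7]1`: C5-N4 and O7-C9. The step drawn here, read from left to right, is a 1,3-dipolar cycloaddition of a nitrone to a cyano group. A sceptic trusts nothing yet except the drawing, and the drawing can be read line by line. One partner, `[O-:7][N+:6]1=[CH:5]CCCC1`, is a six-membered ring that holds N6 and C5. A double bond joins C5 to N6, and N6 carries O7, with a positive formal charge on N6 and a negative one on O7. C5 bears one hydrogen and a ring carbon. The other partner, `CCS(=O)(=O)[C:9]#[N:4]`, has C9 triply bonded to N4, and C9 is attached to the sulfur of a sulfonyl group that also bears an ethyl chain.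

Now the product, `CCS(=O)(=O)[C:9]1=[N:4][C@@H:5]2CCCC[N:6]2[O:7]1`. C5 is bonded to N4 there, O7 to C9, and a new five-membered ring runs through C9, N4, C5, N6 and O7. The six-membered ring is still present and shares C5-N6 with the new ring. C5-N6 drops to a single bond. N4-C9 is drawn triple in the reactant and double in the product. The formal charges on N6 and O7 are absent from the product, and the sulfonyl group stays on C9.

That much is drawing. The rest has to come from the calculation, on stated terms: the level is B3LYP-D3(BJ)/def2-SVP in the gas phase, the energies are given in electronic energy and a barrier is counted from the complex of the two partners, unless something else is named. In the same way, by bond order is meant the Wiberg bond order in the IAO basis, by charge the IAO charge.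

How far apart do C5 and N4 stand, and O7 and C9, near the start of the stretch in which these bonds change? At 4% of the stretch of the path in which the bonds change, the electronic energy at B3LYP-D3(BJ)/def2-SVP in the gas phase is 2.8 kcal/mol above the complex of the two partners, with C5-N4 at 2.57 Å (bond order 0.06), O7-C9 at 2.35 Å (0.11).

Where, then, is the transition state? The transition state comes at 54% of the stretch of the path in which the bonds change. And how high does it stand? The climb comes out as a 10.7 kcal/mol barrier in electronic energy above the complex of the two partners at B3LYP-D3(BJ)/def2-SVP in the gas phase. Beside that value stands an 11.4 kcal/mol barrier in electronic energy above the complex of the two partners at ωB97M-V/def2-TZVP//B3LYP-D3(BJ)/def2-SVP in the gas phase. Is a saddle point at that place early or late, judged by the bonds? Judged by how far the bond changes have come, the transition state is early. Along the path the bonds change in one stage. The reacting atoms at the transition state form a ring of five atoms: C9, N4, C5, N6 and O7.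

What remains of the distances C5-N4 and O7-C9 near the close of the stretch? At 97% of the stretch of the path in which the bonds change, the electronic energy at B3LYP-D3(BJ)/def2-SVP in the gas phase is 9.4 kcal/mol below the complex of the two partners, with C5-N4 at 1.60 Å (bond order 0.87), O7-C9 at 1.39 Å (0.99). From the point at 97% of that stretch the energy has 6.7 kcal/mol yet to fall to the minimum at the product end of the path. The calculation gives a reaction energy of -16.1 kcal/mol in electronic energy between the minima at the two ends of the path at B3LYP-D3(BJ)/def2-SVP in the gas phase.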